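Which groups sit on the reacting atoms in `Cl[C:9]#[N+:6][O-:1].CS(=O)(=O)[C:3]#[N:8]>>CS(=O)(=O)[c:3]1[o:1][n:6][c:9](Cl)[n:8]1`?

As drawn, from left to right, this step is a 1,3-dipolar cycloaddition of a nitrile oxide to a nitrile.

On the left stand two molecules. One is a nitrile oxide: C9 carries a chlorine atom and is triple-bonded to N6, which bears a formal positive charge, and N6 is joined to O1, which bears a formal negative charge. The other is methanesulfonyl cyanide: C3 is triple-bonded to N8, and the sulfur of a methanesulfonyl group sits on C3. N8 carries no substituent.

What stands on the right? One neutral molecule, a five-membered ring that runs from O1 through N6, C9, N8 and C3 back to O1.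

Which bonds are new? C9-N8 and O1-C3 are new bonds, each joining an end of the nitrile oxide to an end of the nitrile.

Which bonds are gone? Both triple bonds: C9-N6 and N8-C3 are each double in the ring as drawn. The formal charges on N6 and O1 are gone as well.

Only the level of the energy changes: the geometries are those of B3LYP-D3(BJ)/def2-SVP; all energies are electronic energies in the gas phase; by reaction energy is meant the difference between the separate, relaxed molecules of the two sides.

The reaction energy of this step is -65.8 kcal/mol at B3LYP-D3(BJ)/def2-SVP, -70.6 kcal/mol at ωB97M-V/def2-TZVP; that is a shift of -4.8 kcal/mol.

Over 66 counted steps of this class, the median shift is -4.7 kcal/mol and eight of ten fall between -5.3 kcal/mol and -3.6 kcal/mol; this step is among those counted and lies inside that span.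

Given a further step of the class, the reaction energy at ωB97M-V/def2-TZVP is estimated as the one at B3LYP-D3(BJ)/def2-SVP less 4.7 kcal/mol, with a margin of 1.1 kcal/mol (how far the span above reaches from its median); it is the shift's spread that the margin measures: how near either level comes to the true value is another matter.

This step by the rule: -65.8 kcal/mol less 4.7 kcal/mol comes to -70.5 kcal/mol, against -70.6 kcal/mol at ωB97M-V/def2-TZVP; 0.1 kcal/mol apart, inside the margin.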